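How high is the barrier for this ring motion? Start from the drawing: `C(F)(F)(c1c(CC[O:3][C@H:1]2[C@H:7]([N:5]3CC(=O)CC3)[CH2:4][CH2:6][CH2:2][CH2:8]2)cccc1)F`. The step is a cyclohexane ring moving out of its chair. The moving part is the ring C7-C4-C6-C2-C8-C1, in which C7 and C1 are bonded neighbours and the remaining carbons are bare methylenes. C7 carries the nitrogen N5 of a pyrrolidinone ring, and C1 carries the ether oxygen O3, whose two-carbon chain ends in a benzene ring with a trifluoromethyl group beside the point of attachment. In the chair, N5 on C7 is equatorial and O3 on C1 is equatorial. The origin of both energies and geometries is OrbMol v2, a neural network potential.

The forecaster saw only the drawing and the motion, and took bare cyclohexane as the model, given that most of the ring carries no substituent. Passing the half-chair required a stretch of ring torsions to flatten, and the forecaster reasoned that the path would keep this stretch away from C7 and C1. The two groups could then hold their near-gauche relation, whereas eclipsing the torsion about C7-C1 would have cost far more, and the best route was thought to add only a little to the parent barrier. In the twist-boat, the forecaster saw a form with both groups pseudo-equatorial, which left the gauche repulsion between them about unchanged. The flexible phenylethyl arm and the pyrrolidinone ring could reorient to keep their weak contacts, but the starting form was probably already well packed, and a slight loss seemed likely. The forecaster therefore committed to a barrier and an endpoint each slightly above those of the parent ring.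

The potential stands in for ωB97M-V in def2-TZVPD. The ring sets out as a chair and ends as a twist-boat. In the chair the ring's puckering amplitude is 0.60 Å, at the top 0.62 Å, in the twist-boat 0.81 Å. Counting starts at the starting form, in gas-phase electronic energy, unless said otherwise. The computation gives a barrier of 10.8 kcal/mol in electronic energy. The path was followed from one initial conformer. The guess of 11.3 kcal/mol for the barrier in electronic energy came out 0.5 kcal/mol too high. Thermal terms yield a free energy barrier of 11.2 kcal/mol at 298 K (low modes after Grimme). Counted from the start, the final form is 5.5 kcal/mol higher in electronic energy. The guess of 6.3 kcal/mol for the end minus the start in electronic energy came out 0.8 kcal/mol too high. In free energy at 298 K the end lies at 5.8 kcal/mol against the start. The profile also carries 5.3 kcal/mol in electronic energy for the reverse step. The opposite chair lies beyond this step and was not calculated.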